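How high is the barrier of the step `Fc1ccccc1[C:2]#[N+:7][O-:9].FC(F)(F)[C:1]#[CH:8]>>Fc1ccccc1-[c:2]1[n:7][o:9][cH:8][c:1]1C(F)(F)F` at each level of theory applied to its saddle point and its minima?

The ring of atoms in which the bonds change has five members at the saddle point: C2, N7, O9, C8 and C1. On the left, C2 carries the fluorinated benzene ring and is joined to N7, which is joined to O9; N7 bears the formal positive charge and O9 the formal negative charge. In the other molecule, C1 carries the trifluoromethyl group and C8 carries the hydrogen. Two bonds form: C2-C1 and O9-C8. C2-N7 and C1-C8 are drawn as triple bonds on the left and as ring bonds on the right. As drawn, from left to right, this step is a 1,3-dipolar cycloaddition of a nitrile oxide to an alkyne.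

The saddle point and the minima on both sides were optimised at B3LYP-D3(BJ)/def2-SVP, and every other level is a single point on those geometries. How high is the barrier at each level? What does each level give for the whole step? How far does each barrier lie from the one at the level of the geometry?

For the energies that answer these questions, energies are given in electronic energy at B3LYP-D3(BJ)/def2-SVP in the gas phase and a barrier is counted from the separated molecules, unless something else is named. The starting point is a 6.7 kcal/mol barrier at B3LYP-D3(BJ)/def2-SVP in the gas phase, in electronic energy, above the separated molecules. The first single point keeps the functional of the geometry's level and changes the basis set, and the calculation gives a 10.5 kcal/mol barrier at B3LYP-D3(BJ)/def2-TZVP//B3LYP-D3(BJ)/def2-SVP in the gas phase, in electronic energy, above the separated molecules. The second single point changes both functional and basis set and yields a 10.0 kcal/mol barrier at M06-2X/6-31G(d)//B3LYP-D3(BJ)/def2-SVP in the gas phase, in electronic energy, above the separated molecules. The third brings a further functional and comes to a 13.8 kcal/mol barrier at ωB97X-D/def2-TZVP//B3LYP-D3(BJ)/def2-SVP in the gas phase, in electronic energy, above the separated molecules.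

Now the whole step, from the two molecules on the left to the product on the right. The level of the geometry has a -84.6 kcal/mol reaction energy at B3LYP-D3(BJ)/def2-SVP in the gas phase, in electronic energy, between the separate, relaxed molecules of the two sides. The first single point yields a -77.4 kcal/mol reaction energy at B3LYP-D3(BJ)/def2-TZVP//B3LYP-D3(BJ)/def2-SVP in the gas phase, in electronic energy, between the separate, relaxed molecules of the two sides. The second comes to a -92.9 kcal/mol reaction energy at M06-2X/6-31G(d)//B3LYP-D3(BJ)/def2-SVP in the gas phase, in electronic energy, between the separate, relaxed molecules of the two sides. The third has a -84.0 kcal/mol reaction energy at ωB97X-D/def2-TZVP//B3LYP-D3(BJ)/def2-SVP in the gas phase, in electronic energy, between the separate, relaxed molecules of the two sides.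

There remains the distance of each barrier from the level of the geometry, taken in the same order. For the first single point, in electronic energy in the gas phase, the change from B3LYP-D3(BJ)/def2-SVP to B3LYP-D3(BJ)/def2-TZVP//B3LYP-D3(BJ)/def2-SVP raises the barrier, counted from the separated molecules, by 3.8 kcal/mol. For the second, in electronic energy in the gas phase, the change from B3LYP-D3(BJ)/def2-SVP to M06-2X/6-31G(d)//B3LYP-D3(BJ)/def2-SVP raises the barrier, counted from the separated molecules, by 3.3 kcal/mol. For the third, in electronic energy in the gas phase, the change from B3LYP-D3(BJ)/def2-SVP to ωB97X-D/def2-TZVP//B3LYP-D3(BJ)/def2-SVP raises the barrier, counted from the separated molecules, by 7.1 kcal/mol.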